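Bonds to make in `CC(=O)[N-:8]/[N+:1](C)=[N:3]/C.FC[C:2]#[CH:7]>>CC(=O)[N:8]1[N:1](C)[N:3](C)[CH:7]=[C:2]1CF`: N3-C7 and N8-C2; N3-N1 drops to a single bond and C7-C2 drops to a double bond.

The step drawn here, read from left to right, is a 1,3-dipolar cycloaddition of an azimine to an alkyne.

The azimine `C/[N:3]=[N+:1](\C)[N-:8]C(C)=O` is an open chain of three nitrogens, N8, N1 and N3. N8 is one end of the chain, with the formal negative charge and the acetyl group. N1 is the middle atom, with the formal positive charge and a methyl group. N3 is the other end, with a methyl group of its own. The alkyne `[CH:7]#[C:2]CF` has a terminal carbon, C7, with its one hydrogen, and an inner carbon, C2, which carries the fluoromethyl group. In the product `CC(=O)[N:8]1[C:2](CF)=[CH:7][N:3](C)[N:1]1C` the three nitrogens and the two carbons make a ring of five atoms, with the double bond between C7 and C2 inside it. Each nitrogen there is neutral as drawn and has three single bonds.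

Every structure stays as optimised in the gas phase; a solvent model changes the energy alone; a barrier is counted from the separated molecules; barriers are told in electronic energy, at B3LYP-D3(BJ)/def2-SVP. From a conductor-like polarizable continuum model of acetonitrile to the SMD (solvation model based on density) continuum model of acetonitrile this step's barrier goes from 5.3 kcal/mol to 4.2 kcal/mol, a shift of -1.1 kcal/mol with the change of model. Across the 418 steps counted in this class, this change of model moves the barrier by -1.0 kcal/mol in the median; -1.5 kcal/mol to -0.5 kcal/mol covers eight of ten steps; this step, itself counted, lies within that span. As for a further step of this class, take 1.0 kcal/mol off the value in the conductor-like model of acetonitrile, and the result estimates that step's barrier in the SMD model of acetonitrile; the margin on that is 0.5 kcal/mol, the farthest that the span runs from its median; that margin is on the change of model alone. Worked through for this step, 5.3 kcal/mol less 1.0 kcal/mol equals 4.3 kcal/mol, and the calculation in the SMD model of acetonitrile has 4.2 kcal/mol; the gap, 0.1 kcal/mol, lies inside the margin; had nothing been taken off, 1.1 kcal/mol would lie between the two.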